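`CN(C)C(=O)[C@@:1]1([N+:8](=[O:2])[O-:7])CCCC[CH2:3]1`

The bonds to account for are H3-O7, H3-C3 and C1-N8, and the step that holds them is `CN(C)C(=O)[C@@:1]1([N+:8](=[O:2])[O-:7])CCCC[CH2:3]1>>CN(C)C(=O)[C:1]1=[CH:3]CCCC1.[N:8](=[O:2])[OH:7]`. H3-O7 forms, while H3-C3 and C1-N8 break. The step drawn here, read from left to right, is a five-centre loss of nitrous acid from a nitroalkane.

What can be read off the drawing alone? The reactant has a ring of six carbon atoms. C1 carries the dimethylamide group and the nitro group, with a formal positive charge on N8 and a formal negative charge on O7. C3 is a ring neighbour of C1 and holds H3. On the right of the arrow, the former H3 is bonded to O7, N8 is detached from C1, and C3-C1 rises to a double bond. The two products are the ring, with the dimethylamide group still on C1, and nitrous acid, built from N8, O2, O7 and H3.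

That much the structures settle. What they leave open is a height. How much energy separates the reactant from the saddle point? And when somebody quotes the barrier of this step, what exactly is being quoted? A sceptic asks for the terms before the figure. To fix the terms: unless something else is named, an energy here is an electronic energy at ωB97M-V/def2-TZVP on geometries from B3LYP-D3(BJ)/def2-SVP in the gas phase and a barrier is counted from the reactant at its lowest located minimum. With those terms in place, the calculation finds a barrier of 52.0 kcal/mol in electronic energy above the reactant at its lowest located minimum at ωB97M-V/def2-TZVP//B3LYP-D3(BJ)/def2-SVP in the gas phase.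

Does that figure stay put when the method changes? The geometries can remain fixed while the energy alone is evaluated anew. Level after level on the same structures (the saddle point and the minima on both sides, from B3LYP-D3(BJ)/def2-SVP), the barrier in electronic energy above the reactant at its lowest located minimum in the gas phase reads 49.3 kcal/mol at B3LYP-D3(BJ)/def2-SVP, 46.8 kcal/mol at B3LYP-D3(BJ)/def2-TZVP, 53.5 kcal/mol at M06-2X/6-311+G(d,p), 51.7 kcal/mol at ωB97X-D/def2-TZVP and 52.0 kcal/mol at ωB97M-V/def2-TZVP.

How large is each departure from the method that produced the geometries? One at a time, then. With B3LYP-D3(BJ)/def2-SVP as the reference, B3LYP-D3(BJ)/def2-TZVP//B3LYP-D3(BJ)/def2-SVP gives a barrier, counted from the reactant at its lowest located minimum, that is 2.5 kcal/mol lower, in electronic energy in the gas phase. Next, with B3LYP-D3(BJ)/def2-SVP as the reference, M06-2X/6-311+G(d,p)//B3LYP-D3(BJ)/def2-SVP gives a barrier, counted from the reactant at its lowest located minimum, that is 4.2 kcal/mol higher, in electronic energy in the gas phase. For the third comparison, with B3LYP-D3(BJ)/def2-SVP as the reference, ωB97X-D/def2-TZVP//B3LYP-D3(BJ)/def2-SVP gives a barrier, counted from the reactant at its lowest located minimum, that is 2.4 kcal/mol higher, in electronic energy in the gas phase.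

The surroundings remain to be tested: does a continuum around the structures alter the barrier? In the calculation, going from the gas phase to a conductor-like polarizable continuum model of acetonitrile at B3LYP-D3(BJ)/def2-SVP, in electronic energy, lowers the barrier, counted from the reactant at its lowest located minimum, by 2.5 kcal/mol. With the second model of that medium, going from the gas phase to the SMD (solvation model based on density) continuum model of acetonitrile at B3LYP-D3(BJ)/def2-SVP, in electronic energy, lowers the barrier, counted from the reactant at its lowest located minimum, by 2.3 kcal/mol. The other medium receives the same two treatments. Here, going from the gas phase to a conductor-like polarizable continuum model of toluene at B3LYP-D3(BJ)/def2-SVP, in electronic energy, lowers the barrier, counted from the reactant at its lowest located minimum, by 1.2 kcal/mol. Its second model gives a further answer: going from the gas phase to the SMD (solvation model based on density) continuum model of toluene at B3LYP-D3(BJ)/def2-SVP, in electronic energy, lowers the barrier, counted from the reactant at its lowest located minimum, by 1.1 kcal/mol.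

One question is left: where does the step lead? The path ends with a -4.3 kcal/mol reaction energy in electronic energy between the minima at the two ends of the path at B3LYP-D3(BJ)/def2-SVP in the gas phase. The step closes with a -5.7 kcal/mol reaction energy in electronic energy between the minima at the two ends of the path at ωB97M-V/def2-TZVP//B3LYP-D3(BJ)/def2-SVP in the gas phase.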